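`FC(F)(F)c1ccc([N:1]=[N+:3]=[N-:9])cc1.C/[CH:5]=[CH:2]\OC(F)(F)F`

What happens to this cycloaddition when we trade the trifluoromethoxy group on C2 for a cyanomethyl group? Let us put the first reaction on the board: `FC(F)(F)c1ccc([N:1]=[N+:3]=[N-:9])cc1.C/[CH:5]=[CH:2]\OC(F)(F)F>>C[C@@H:5]1[N:9]=[N:3][N:1](c2ccc(C(F)(F)F)cc2)[C@@H:2]1OC(F)(F)F`. The azide is `FC(F)(F)c1ccc([N:1]=[N+:3]=[N-:9])cc1`. Its aryl ring sits on N1, N3 stands in the middle of the chain, and N9 is the terminal nitrogen. The alkene partner is `C/[CH:5]=[CH:2]\OC(F)(F)F`, with the methyl group on C5 and the trifluoromethoxy group on C2. Now we write the second reaction underneath: `FC(F)(F)c1ccc([N:1]=[N+:3]=[N-:9])cc1.C/[CH:5]=[CH:2]\CC#N>>C[C@H:5]1[N:9]=[N:3][N:1](c2ccc(C(F)(F)F)cc2)[C@H:2]1CC#N`. The azide stays as it was, and the alkene is now `C/[CH:5]=[CH:2]\CC#N`. The methyl group stays on C5. On C2, the oxygen of the trifluoromethoxy group gives way to a methylene carbon that carries the cyano group.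

Two bonds form, N1-C2 and N9-C5, and they close a ring of five atoms. The group we changed therefore sits directly on a reacting atom, C2, and C5 is its neighbour.

That leaves us with three questions. Does the barrier respond to the swap, and in which direction? Does the new bond at the changed carbon, N1-C2, look different at the transition state? Does N9-C5, on the neighbouring carbon, look different too?

We begin with the energies, and we need their convention on the board: here the level is ωB97M-V/def2-TZVP//B3LYP-D3(BJ)/def2-SVP in the gas phase, energies are told in electronic energy and a barrier is measured from the separated molecules, save where something else is named. In the calculation, from the trifluoromethoxy member to the cyanomethyl member the barrier in electronic energy above the separated molecules at ωB97M-V/def2-TZVP//B3LYP-D3(BJ)/def2-SVP in the gas phase goes down by 2.1 kcal/mol, from 21.1 kcal/mol to 19.0 kcal/mol.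

Next we look at the saddle points themselves, and at where each one stands on its path. On that question, the transition state is early in both members. We take the changed carbon as our starting point and read N1-C2 beside N9-C5 in each optimised structure. N1-C2 at the transition state of the trifluoromethoxy member, 2.19 Å, is longer than N9-C5, 2.06 Å. Turning to the other member, N9-C5 at the transition state of the cyanomethyl member, 2.07 Å, is shorter than N1-C2, 2.19 Å.

To set the two structures side by side we also want bond orders, and by bond order is meant the Wiberg bond order in the IAO basis, at B3LYP-D3(BJ)/def2-SVP. Across the pair, the two members are about the same in the N1-C2 distance, the N9-C5 distance, the mean share of their change in bond order that the two forming bonds have made and the synchronicity, all at the transition state.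

Where does each step end? The products are `C[C@@H]1N=NN(c2ccc(C(F)(F)F)cc2)[C@@H]1OC(F)(F)F` and `C[C@H]1N=NN(c2ccc(C(F)(F)F)cc2)[C@H]1CC#N`, each with the five-membered ring closed. For the step as a whole, the reaction energy in electronic energy between the separate, relaxed molecules of the two sides at ωB97M-V/def2-TZVP//B3LYP-D3(BJ)/def2-SVP in the gas phase for the trifluoromethoxy member, -33.5 kcal/mol, is lower than that for the cyanomethyl member, -32.2 kcal/mol.

Finally, we put the two barriers up once more, this time from the geometry calculations: the barrier in electronic energy above the separated molecules at B3LYP-D3(BJ)/def2-SVP in the gas phase for the trifluoromethoxy member, 14.4 kcal/mol, is higher than that for the cyanomethyl member, 12.2 kcal/mol.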